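In `CS[CH:5]=[C:9]=O.C1CO[CH:7]=[CH:1]C1>>CS[C@@H:5]1[C:9](=O)[C@H:1]2CCCO[C@@H:7]12`, a sulfur atom bearing a methyl group sits on C5, directly next to C9, and the ring oxygen of the second molecule sits on C7, directly next to C1. As drawn, from left to right, this step is a [2+2] cycloaddition of a ketene with an alkene to a cyclobutanone.

The ketene `CS[CH:5]=[C:9]=O` is an open chain of five heavy atoms, running from the methyl carbon through sulfur to C5, on to C9 and out to the oxygen. C5 carries one hydrogen besides the sulfur and is double-bonded to C9. C9 bears no hydrogen and has two double bonds, one to C5 and one to oxygen. The alkene `C1CO[CH:7]=[CH:1]C1` is a six-membered ring of five carbons and one oxygen. C1 and C7 are joined by the one double bond of this ring, and each bears one hydrogen. C7 also bears the ring oxygen, and C1 bears a methylene group, the start of a chain of three methylene groups that leads round to the oxygen.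

C5-C7 forms between the two molecules, and C9-C1 forms as well. C5-C9 drops to a single bond, and C1-C7 drops to a single bond. The product `CS[C@@H:5]1[C:9](=O)[C@H:1]2CCCO[C@@H:7]12` holds a new four-membered carbon ring of C5, C9, C1 and C7, fused to the six-membered oxygen ring at C1 and C7. C9 is now a ketone carbon in that ring, and C5, C1 and C7 are each drawn as stereocentres.

On geometries from B3LYP-D3(BJ)/def2-SVP throughout: electronic energies in the gas phase, with barriers from the separated molecules. This step's barrier reads 11.6 kcal/mol at B3LYP-D3(BJ)/def2-SVP and 14.6 kcal/mol at B3LYP-D3(BJ)/def2-TZVP, a move by +3.0 kcal/mol. Among the 87 steps of its class computed alike the median move is +2.9 kcal/mol; between +2.0 kcal/mol and +4.0 kcal/mol lie eight of ten: this step lies inside that span. The barrier at B3LYP-D3(BJ)/def2-SVP with the class's median added came within 1.1 kcal/mol of the barrier at B3LYP-D3(BJ)/def2-TZVP in eight of ten or more of these steps: allow for as much on a next step of the class. On this step itself 11.6 kcal/mol with the median added gives 14.5 kcal/mol, 0.1 kcal/mol from the 14.6 kcal/mol at B3LYP-D3(BJ)/def2-TZVP: within that allowance; without the median added the miss is 3.0 kcal/mol; this step is itself among the 87 steps counted.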